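`COC(=O)Oc1ccc[c:1]([O:9]/[C:6](C)=[N:4]/C)c1`

Notes on what sits at the reacting atoms, as drawn: ring carbon C1 carries O9, O9 is bonded to C6, C6 carries a methyl group and a double bond to N4, and N4 carries a methyl group of its own, all in `COC(=O)Oc1ccc[c:1]([O:9]/[C:6](C)=[N:4]/C)c1>>COC(=O)Oc1ccc[c:1]([N:4](C)[C:6](C)=[O:9])c1`. As drawn, from left to right, this step is a Chapman rearrangement. The left-hand molecule, `C/[N:4]=[C:6](\C)[O:9][c:1]1cccc(OC(=O)OC)c1`, is an aryl imidate, with the aryl group on the oxygen of the unit O9, C6, N4. The benzene ring has six carbons and two oxygen substituents. One substituent is O9 at C1. The other is a methyl carbonate group, joined through its own oxygen to the ring position meta to C1, with one unsubstituted ring carbon between the two. Both ring neighbours of C1 carry hydrogen. The carbonate group has no labelled atom, and its bonds are the same on both sides of the arrow. N4 has no bond to the ring on the left. Reactant and product are isomers, one molecule on each side, and neither has a formal charge on any atom. Four bonds change. C1-N4 forms and C1-O9 breaks. O9-C6 rises to a double bond, and C6-N4 drops to a single bond. What is new in `COC(=O)Oc1ccc[c:1]([N:4](C)[C:6](C)=[O:9])c1` is a tertiary amide: N4 now bears the ring at C1, its methyl group and C6, and C6 is a carbonyl carbon with O9 as its oxygen and its methyl group in place. Both barriers are electronic energies in the gas phase, counted from the reactant at its lowest located minimum, on geometries from B3LYP-D3(BJ)/def2-SVP. The barrier of this step: 39.5 kcal/mol at B3LYP-D3(BJ)/def2-SVP; 38.7 kcal/mol at B3LYP-D3(BJ)/def2-TZVP; the move, -0.8 kcal/mol. Its class, 102 steps computed alike, has a median of -0.5 kcal/mol for that change, with eight of ten from -1.8 kcal/mol to +0.1 kcal/mol: this step lies inside that span. The class's median move, -0.5 kcal/mol, is small: what counts on a next step of this class computed alike is the allowance: the barrier at B3LYP-D3(BJ)/def2-SVP with the median added came within 1.3 kcal/mol of the barrier at B3LYP-D3(BJ)/def2-TZVP in eight of ten or more of these steps. On this step itself 39.5 kcal/mol with the median added gives 39.0 kcal/mol, 0.3 kcal/mol from the 38.7 kcal/mol at B3LYP-D3(BJ)/def2-TZVP: within that allowance.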